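When someone quotes "the barrier" of this ring closure, which number do they mean?

Good question, and we begin with the drawing: `CC[C+]([CH:3]=[CH2:9])[C:8](F)=[CH2:6]>>CCC1=[C:8](F)[CH2:6][CH2:9][CH+:3]1` On the left, the carbon with the positive charge bears an ethyl group and two alkenyl arms. One arm is C3 with its methylene end C9. The other is C8 with its methylene end C6. C8 also carries the fluorine, which puts the fluorine next to the cationic carbon. On the right, the ethyl group and the fluorine keep their carbons, and the positive charge is drawn on C3. Reading across, C9-C6 forms, and this new bond joins the two methylene ends. C9-C3 drops to a single bond, and C8-C6 drops to a single bond. The product holds a five-membered ring, with a double bond between the carbon bearing the ethyl group and the carbon bearing the fluorine.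

The step drawn here, read from left to right, is a 4 pi electrocyclic ring closure of a pentadienyl cation.

What is open? How high is the climb to the saddle point? How far does that number move when the kind of energy changes, and how far when the level of theory changes?

We need a starting line: barriers are counted from the reactant at its lowest located minimum; unless something else is named they are given in electronic energy, in the gas phase, at ωB97M-V/def2-TZVP//B3LYP-D3(BJ)/def2-SVP. On that footing the ring closure has a barrier in electronic energy above the reactant at its lowest located minimum at ωB97M-V/def2-TZVP//B3LYP-D3(BJ)/def2-SVP in the gas phase that comes to 6.9 kcal/mol. That is the bare electronic energy, and the other kinds start from it.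

Zero-point energy comes in next, and the step shows a barrier in electronic energy with zero-point energy above the reactant at its lowest located minimum at ωB97M-V/def2-TZVP//B3LYP-D3(BJ)/def2-SVP in the gas phase that comes to 6.3 kcal/mol. For comparison, going from electronic energy to electronic energy with zero-point energy at B3LYP-D3(BJ)/def2-SVP in the gas phase moves the barrier, counted from the reactant at its lowest located minimum, by 0.6 kcal/mol, which counts as about the same. Enthalpy is the next kind, and here we meet a barrier in enthalpy above the reactant at its lowest located minimum at ωB97M-V/def2-TZVP//B3LYP-D3(BJ)/def2-SVP in the gas phase that comes to 5.7 kcal/mol. On the same comparison, going from electronic energy to enthalpy at B3LYP-D3(BJ)/def2-SVP in the gas phase lowers the barrier, counted from the reactant at its lowest located minimum, by 1.2 kcal/mol.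

Free energy comes after that, and the harmonic treatment yields a barrier in free energy (harmonic, 1 atm) above the reactant at its lowest located minimum at ωB97M-V/def2-TZVP//B3LYP-D3(BJ)/def2-SVP in the gas phase that comes to 7.1 kcal/mol. Alongside it, going from electronic energy to free energy (harmonic, 1 atm) at B3LYP-D3(BJ)/def2-SVP in the gas phase moves the barrier, counted from the reactant at its lowest located minimum, by 0.2 kcal/mol, which counts as about the same. Treating the low modes as Grimme does yields a barrier in free energy (low modes after Grimme, 1 atm) above the reactant at its lowest located minimum at ωB97M-V/def2-TZVP//B3LYP-D3(BJ)/def2-SVP in the gas phase that comes to 6.9 kcal/mol. Alongside that, going from electronic energy to free energy (low modes after Grimme, 1 atm) at B3LYP-D3(BJ)/def2-SVP in the gas phase moves the barrier, counted from the reactant at its lowest located minimum, by 0.0 kcal/mol, which counts as about the same.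

Then comes the standard state. A standard state fixes the concentration or pressure to which every species in a free energy is referred. Under the other standard state, the harmonic treatment yields a barrier in free energy (harmonic, 1 M) above the reactant at its lowest located minimum at ωB97M-V/def2-TZVP//B3LYP-D3(BJ)/def2-SVP in the gas phase that comes to 7.1 kcal/mol. The low-mode treatment there yields a barrier in free energy (low modes after Grimme, 1 M) above the reactant at its lowest located minimum at ωB97M-V/def2-TZVP//B3LYP-D3(BJ)/def2-SVP in the gas phase that comes to 6.9 kcal/mol.

Now hold the geometries fixed and change the level of theory. The barrier in electronic energy above the reactant at its lowest located minimum in the gas phase, always with the saddle point and the minima on both sides as optimised at B3LYP-D3(BJ)/def2-SVP, comes to 9.1 kcal/mol at B3LYP-D3(BJ)/def2-SVP, 9.0 kcal/mol at B3LYP-D3(BJ)/6-31G(d), 8.3 kcal/mol at ωB97X-D/def2-SVP and 6.9 kcal/mol at ωB97M-V/def2-TZVP. Taken one at a time, set against B3LYP-D3(BJ)/def2-SVP, B3LYP-D3(BJ)/6-31G(d)//B3LYP-D3(BJ)/def2-SVP moves the barrier, counted from the reactant at its lowest located minimum, by 0.1 kcal/mol, which counts as about the same, both in electronic energy in the gas phase. In the same way, set against B3LYP-D3(BJ)/def2-SVP, ωB97X-D/def2-SVP//B3LYP-D3(BJ)/def2-SVP moves the barrier, counted from the reactant at its lowest located minimum, by 0.8 kcal/mol, which counts as about the same, both in electronic energy in the gas phase.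

That leaves the place where the step leads, the ring cation drawn on the right. The ring closure shows a -28.8 kcal/mol reaction energy in electronic energy between the minima at the two ends of the path at B3LYP-D3(BJ)/def2-SVP in the gas phase. It also shows a -32.7 kcal/mol reaction energy in electronic energy between the minima at the two ends of the path at ωB97M-V/def2-TZVP//B3LYP-D3(BJ)/def2-SVP in the gas phase.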